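The cyclobutyl member: `O=[C:7]=[CH:8]Br.C1CC([CH:2]=[O:6])C1>>O=[C:7]1[C@@H:8](Br)[C@H:2](C2CCC2)[O:6]1`. The dimethoxymethyl member: `O=[C:7]=[CH:8]Br.COC(OC)[CH:2]=[O:6]>>COC(OC)[C@H:2]1[C@H:8](Br)[C:7](=O)[O:6]1`. One class holds both reactions shown: taken from left to right as drawn, either one is a [2+2] cycloaddition of a ketene with a carbonyl compound to a beta-lactone.

One group is changed from one member to the other: the cyclobutyl member has a cyclobutyl group on C2, and the dimethoxymethyl member has a dimethoxymethyl group there. The left-hand side of each reaction holds two molecules. One is common to both members, a ketene whose C8 bears bromine and hydrogen and is double-bonded to C7, which is double-bonded to its oxygen. The other is an aldehyde, with C2 double-bonded to O6 and bearing hydrogen and the changed group. The right-hand side of each reaction holds one molecule, a beta-lactone whose four-membered ring runs C7, C8, C2, O6, with C7 as the ring's carbonyl carbon. Two bonds form, C8-C2 and C7-O6, and they close that ring. C8-C7 drops to a single bond, and C2-O6 drops to a single bond. C8 and C2 are stereocentres on the right-hand side, each drawn with a defined configuration. The changed group sits directly on C2, one of the atoms whose bonds change: on the aldehyde carbon on the left-hand side, and on the ring carbon between O6 and C8 on the right-hand side.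

The reaction energies compared are electronic ones, for the gas phase; reactants and products keep the structures optimised at B3LYP-D3(BJ)/def2-SVP, at whichever level their energy is computed; either member's reaction energy is a difference between the separate, relaxed molecules of the two sides: right-hand side less left-hand side; lower means further towards the negative; at 1.0 kcal/mol or less apart, two reaction energies are too close to call. At B3LYP-D3(BJ)/def2-SVP the cyclobutyl member shows a reaction energy of -37.7 kcal/mol, the dimethoxymethyl member one of -41.2 kcal/mol; the difference comes to 3.5 kcal/mol, and the lower value belongs to the dimethoxymethyl member. At ωB97M-V/def2-TZVP the reaction energy of the cyclobutyl member is -38.2 kcal/mol and that of the dimethoxymethyl member -41.3 kcal/mol; the dimethoxymethyl member's reaction energy is the lower of the two, by 3.1 kcal/mol. Run the dimethoxymethyl member's reaction forwards and the cyclobutyl member's backwards, on paper: the energy of that exchange is the dimethoxymethyl member's reaction energy less the cyclobutyl member's. As the level changes, the cyclobutyl member's reaction energy shifts by -0.5 kcal/mol, the dimethoxymethyl member's by -0.1 kcal/mol; the difference was -3.5 kcal/mol and becomes -3.1 kcal/mol: a change of 0.4 kcal/mol. The count for this class covers 461 pairs built from 357 reactions: by size, reaction energies shift by 0.8 kcal/mol in the median and differences change by 0.4 kcal/mol; eight in ten differences change by no more than 0.9 kcal/mol; a lower member is named at B3LYP-D3(BJ)/def2-SVP in 393 pairs; at ωB97M-V/def2-TZVP that member stays lower in 382, gives way in none, and the call is too close in 11; this pair was itself counted for the class. If a pair is a new one of this class, no correction is applied: the difference at B3LYP-D3(BJ)/def2-SVP is taken over at ωB97M-V/def2-TZVP, and eight times out of ten that misses by 0.9 kcal/mol or less; of the 393 ranked pairs the ranking survives in 382; a difference changes by 0.4 kcal/mol in the median, a reaction energy on its own shifts by 0.8 kcal/mol: at least twice as much; the counts compare one setting with the other and give no verdict on either level. In this pair the difference changes by 0.4 kcal/mol, within the rule's 0.9 kcal/mol; at B3LYP-D3(BJ)/def2-SVP as at ωB97M-V/def2-TZVP, the lower reaction energy belongs to the dimethoxymethyl member.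

How often such an estimate holds was counted on some computed cases of the class; for further cases it may hold less often.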